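Two bonds have to be made in `Br[c:9]1[cH:5][cH:3]o[cH:4]1.CCC(=O)/[CH:2]=[CH:1]\C>>CCC(=O)[C@H:2]1[C@@H:4]2O[C@@H:3]([CH:5]=[C:9]2Br)[C@H:1]1C`: C3-C1 and C4-C2. I read the rest off the drawing. C1-C2 drops to a single bond. C3-C5 drops to a single bond, and so does C9-C4. C5-C9 rises to a double bond. The oxygen stays bonded to C3 and C4, the bromine stays on C9, the propanoyl group stays on C2 and the methyl group stays on C1. The step drawn here, read from left to right, is a Diels-Alder reaction.

I take the transition state as endo, with the propanoyl carbonyl group s-cis to the C1-C2 double bond, and at this saddle point the reacting atoms form a ring of six atoms. The saddle point and the minima on both sides were optimised at B3LYP-D3(BJ)/def2-SVP. Every other level is a single point on those geometries. Two things are open. How high is the barrier at the level of the geometry? And how far does the number differ from level to level?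

Energies are given in electronic energy at B3LYP-D3(BJ)/def2-SVP in the gas phase and a barrier is counted from the separated molecules, unless something else is named. I start with the geometry's own level, where the calculation gives a barrier that comes to 15.0 kcal/mol in electronic energy above the separated molecules at B3LYP-D3(BJ)/def2-SVP in the gas phase. The step itself comes with a -8.8 kcal/mol reaction energy in electronic energy between the separate, relaxed molecules of the two sides at B3LYP-D3(BJ)/def2-SVP in the gas phase.

Now the dispersion term. At B3LYP-D3(BJ)/def2-SVP, in electronic energy, the D3(BJ) dispersion term lowers the barrier, counted from the separated molecules, by 11.7 kcal/mol. I take that term away. Now I have a barrier that comes to 26.7 kcal/mol in electronic energy above the separated molecules at B3LYP/def2-SVP//B3LYP-D3(BJ)/def2-SVP in the gas phase. Beside it stands a 2.3 kcal/mol reaction energy in electronic energy between the separate, relaxed molecules of the two sides at B3LYP/def2-SVP//B3LYP-D3(BJ)/def2-SVP in the gas phase.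

I change the basis set next. Here I get a barrier that comes to 26.2 kcal/mol in electronic energy above the separated molecules at B3LYP/6-31G(d)//B3LYP-D3(BJ)/def2-SVP in the gas phase. The step comes out with a 0.3 kcal/mol reaction energy in electronic energy between the separate, relaxed molecules of the two sides at B3LYP/6-31G(d)//B3LYP-D3(BJ)/def2-SVP in the gas phase. From B3LYP-D3(BJ)/def2-SVP to B3LYP/6-31G(d)//B3LYP-D3(BJ)/def2-SVP the barrier, counted from the separated molecules, rises by 11.2 kcal/mol; both barriers are in electronic energy in the gas phase.

I turn to another functional and keep that basis set. This time I read a barrier that comes to 15.8 kcal/mol in electronic energy above the separated molecules at M06-2X/6-31G(d)//B3LYP-D3(BJ)/def2-SVP in the gas phase. For the step I note a -15.1 kcal/mol reaction energy in electronic energy between the separate, relaxed molecules of the two sides at M06-2X/6-31G(d)//B3LYP-D3(BJ)/def2-SVP in the gas phase. From B3LYP-D3(BJ)/def2-SVP to M06-2X/6-31G(d)//B3LYP-D3(BJ)/def2-SVP the barrier, counted from the separated molecules, moves by 0.8 kcal/mol: the two values count as about the same; both barriers are in electronic energy in the gas phase.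

I keep this functional and change the basis set once again. That brings a barrier that comes to 19.0 kcal/mol in electronic energy above the separated molecules at M06-2X/def2-TZVP//B3LYP-D3(BJ)/def2-SVP in the gas phase. With it goes a -10.0 kcal/mol reaction energy in electronic energy between the separate, relaxed molecules of the two sides at M06-2X/def2-TZVP//B3LYP-D3(BJ)/def2-SVP in the gas phase. From B3LYP-D3(BJ)/def2-SVP to M06-2X/def2-TZVP//B3LYP-D3(BJ)/def2-SVP the barrier, counted from the separated molecules, rises by 4.0 kcal/mol; both barriers are in electronic energy in the gas phase.

One functional remains. The calculation there yields a barrier that comes to 17.6 kcal/mol in electronic energy above the separated molecules at ωB97X-D/def2-SVP//B3LYP-D3(BJ)/def2-SVP in the gas phase. I write down a -14.4 kcal/mol reaction energy in electronic energy between the separate, relaxed molecules of the two sides at ωB97X-D/def2-SVP//B3LYP-D3(BJ)/def2-SVP in the gas phase for the step. From B3LYP-D3(BJ)/def2-SVP to ωB97X-D/def2-SVP//B3LYP-D3(BJ)/def2-SVP the barrier, counted from the separated molecules, rises by 2.6 kcal/mol; both barriers are in electronic energy in the gas phase.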